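Start with the groups around the reacting atoms. In `N#C[C:6]#[N+:5][O-:7]` the carbon C6 carries a cyano group and is triply bonded to N5, which bears a formal positive charge; O7, attached to N5, bears the negative one. In `O=C1C=CC(=O)[CH:4]=[C:9]1F` the atoms C4 and C9 share a double bond inside a six-membered ring. C9 carries the fluorine, C4 a hydrogen, and each of them stands next to a carbonyl carbon of that ring.

What has to happen to reach `N#C[C:6]1=[N:5][O:7][C@H:4]2C(=O)C=CC(=O)[C@@:9]12F`? Two bonds form, C6-C9 and O7-C4. The bond C6-N5 drops to a double bond, and C9-C4 drops to a single bond. At the saddle point the reacting atoms C6, N5, O7, C4 and C9 make up a ring of five atoms.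

Where do the geometries come from? The saddle point and the minima on both sides of it were optimised at B3LYP-D3(BJ)/def2-SVP in the gas phase, and every other level named below is a single point on those structures. As for the convention, what follows is electronic energy at B3LYP-D3(BJ)/def2-SVP in the gas phase wherever nothing else is named, with each barrier counted from the separated molecules.

How high does this barrier stand, and what does a change of level do to it? The shifts are taken one level at a time, starting with the same functional name and the other basis set.

For that change, going from B3LYP-D3(BJ)/def2-SVP to B3LYP-D3(BJ)/def2-TZVP//B3LYP-D3(BJ)/def2-SVP, in electronic energy in the gas phase, raises the barrier, counted from the separated molecules, by 2.6 kcal/mol.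

What of the level that keeps this second basis set under a different name? Here going from B3LYP-D3(BJ)/def2-SVP to PBE0-D3(BJ)/def2-TZVP//B3LYP-D3(BJ)/def2-SVP, in electronic energy in the gas phase, raises the barrier, counted from the separated molecules, by 2.2 kcal/mol.

And the remaining level? In this case going from B3LYP-D3(BJ)/def2-SVP to M06-2X/6-31G(d)//B3LYP-D3(BJ)/def2-SVP, in electronic energy in the gas phase, raises the barrier, counted from the separated molecules, by 3.0 kcal/mol.

Now the barriers themselves. At the geometry's own level the calculation finds a barrier in electronic energy above the separated molecules at B3LYP-D3(BJ)/def2-SVP in the gas phase that comes to 13.9 kcal/mol.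

The single point next in the order yields a barrier in electronic energy above the separated molecules at B3LYP-D3(BJ)/def2-TZVP//B3LYP-D3(BJ)/def2-SVP in the gas phase that comes to 16.5 kcal/mol.

Then comes a barrier in electronic energy above the separated molecules at PBE0-D3(BJ)/def2-TZVP//B3LYP-D3(BJ)/def2-SVP in the gas phase that comes to 16.1 kcal/mol.

The series closes with a barrier in electronic energy above the separated molecules at M06-2X/6-31G(d)//B3LYP-D3(BJ)/def2-SVP in the gas phase that comes to 16.9 kcal/mol.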